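The forecaster in this case had the structures at both ends of the step, the bonds that change, the level of theory, the medium and the questions put to it. What it could not see was any energy, length, bond order or charge from the calculation. The step as drawn is `CCC/[N:4]=[CH:5]/[C:7]1=[C:2]([CH3:3])CCC1>>CCC[NH:4]/[CH:5]=[C:7]1/CCC[C:2]1=[CH2:3]`.

As drawn, from left to right, this step is a [1,5] sigmatropic shift of hydrogen from a methyl group, cis to the imine carbon and facing the lone pair of nitrogen, to the nitrogen of a 1-azadiene, giving a dienamine.

The methyl carbon C3 carries H3 and is attached to the ring carbon C2. C2 is double-bonded to C7, C7 is joined to the imine carbon C5, and C5 is double-bonded to N4, which bears the propyl group. The carbocycle of the reactant has five members. The H3-C3 bond breaks and the H3-N4 bond forms. C3-C2 and C7-C5 rise to double bonds, while C2-C7 and C5-N4 drop to single bonds.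

The forecaster reasoned that two costs would make up the barrier. It expected one cost from bending the chain into a cyclic arrangement and another from stretching a strong carbon-hydrogen bond toward nitrogen. The forecaster judged nitrogen to be a moderately good acceptor of hydrogen. It expected the nitrogen terminus to lower the demand only modestly. The forecaster also thought the step would be uphill. It reasoned that the product would trade a carbon-nitrogen double bond for a carbon-carbon one. It expected an exocyclic methylene to be less stable than the substituted ring double bond. The forecaster thought donation from the nitrogen lone pair would recover only some of that stability. From an uphill step the forecaster inferred a late transition state. The hydrogen should then stand past the midpoint of its transfer. H3-C3 should be stretched well beyond its normal length, and H3-N4 should already be fairly short. The forecaster guessed one figure for the barrier and one length for each of these two bonds.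

The energies come first. The setting, unless another is named: free energy (low modes after Grimme, 1 atm), ωB97M-V/def2-TZVP//B3LYP-D3(BJ)/def2-SVP, the gas phase, with a barrier measured from the minimum at the reactant end of the path. Across the step, the calculation reports a reaction energy of 7.2 kcal/mol between the minima at the two ends of the path, in free energy (low modes after Grimme, 1 atm) at ωB97M-V/def2-TZVP//B3LYP-D3(BJ)/def2-SVP in the gas phase. For the height of the saddle point, it gives a 29.8 kcal/mol barrier above the minimum at the reactant end of the path, in free energy (low modes after Grimme, 1 atm) at ωB97M-V/def2-TZVP//B3LYP-D3(BJ)/def2-SVP in the gas phase. The blind forecast of 33.0 kcal/mol for the barrier in free energy (low modes after Grimme, 1 atm) above the minimum at the reactant end of the path at ωB97M-V/def2-TZVP//B3LYP-D3(BJ)/def2-SVP in the gas phase was 3.2 kcal/mol too high.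

The geometry of the moving hydrogen is the next question. The path opens with H3-C3 measuring 1.10 Å at the reactant end of the path. The saddle point shows H3-C3 measuring 1.42 Å at the transition state. The forecast of 1.42 Å for H3-C3 was exactly right, which counts as a hit. On the nitrogen side, the same structure has H3-N4 measuring 1.32 Å. The forecast of 1.28 Å for H3-N4 was 0.04 Å too short, which counts as a hit. The path ends with H3-N4 measuring 1.02 Å at the product end of the path.

Motion at the saddle point can be read from its vibrations. The optimised structure has a single imaginary frequency of 1793i cm-1. In that mode, H3-N4 makes up 52% of the stretching of the two forming and breaking bonds in the imaginary mode, and H3-C3 makes up 48% of the stretching of the two forming and breaking bonds in the imaginary mode.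

Electron distribution offers a further view of the same structure. By bond order is meant the Wiberg bond order in the IAO basis, by charge the IAO charge, at B3LYP-D3(BJ)/def2-SVP. Along the carbon and nitrogen chain, the calculation has a bond order of 1.33 for C3-C2 at the transition state and a bond order of 1.32 for C7-C5. The other two bonds of the chain show a bond order of 1.42 for C2-C7 and a bond order of 1.53 for C5-N4. The moving hydrogen carries 0.16 e on H3 at the reactant end of the path, set beside 0.21 e on H3 at the transition state. The carbon it leaves has -0.40 e on C3 at the reactant end of the path, set beside -0.47 e on C3 at the transition state. The nitrogen that receives it has -0.28 e on N4 at the reactant end of the path, set beside -0.27 e on N4 at the transition state.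

There remains the position of the saddle point along the path. The two bonds to H3 show a bond order of 0.45 for H3-N4 and a bond order of 0.44 for H3-C3. H3-N4 has covered 50% of the way to its product bond order, and H3-C3 has covered 54% of the way to its product bond order. On average the two forming and breaking bonds stand at 52% of their change in bond order. The calculation also assigns a synchronicity of 0.96 at the transition state. The blind forecast that the transition state would be late does not hold: the saddle point is central.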